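`CO[C:3](=[O:5])[N-:6][N+:1]#[C:4]c1ccc(Br)cc1`

Look at C4-O5, C3-O5, N6-C3 and C4-N1 in `CO[C:3](=[O:5])[N-:6][N+:1]#[C:4]c1ccc(Br)cc1>>CO[c:3]1[o:5][c:4](-c2ccc(Br)cc2)[n:1][n:6]1`: which of these bonds have to be made, and which broken? As drawn, from left to right, this step is a ring closure of an N-acyl nitrile imine to a 1,3,4-oxadiazole. The ring closes through the carbonyl oxygen of the alkoxycarbonyl group on nitrogen, not through that group's alkoxy oxygen. On the left you have an open chain with formal charges on two neighbouring nitrogens: N6 is negative and N1 is positive. What is C4 on that side? It is the carbon of the C4-N1 triple bond, and it carries a bromophenyl group. And C3? It is the carbonyl carbon, it carries a methoxy group, and O5 is its carbonyl oxygen. On the right you have a neutral molecule with one five-membered ring. Which bond is new? C4-O5 forms, and you will find no other new bond in the drawing. Which bond is gone? None is lost outright, but you do have to redraw some bond orders. C3-O5 drops to a single bond. N6-C3 rises to a double bond. C4-N1 drops to a double bond. O5 is now the ring oxygen, bridging C3 and C4. And the charges? On the right, neither N6 nor N1 carries a formal charge. Throughout this class one molecule becomes another; a reaction energy here is the product side's energy less the reactant side's, taken between the reactant and the product, each at its lowest located minimum; geometries, harmonic frequencies and energies are all computed at B3LYP-D3(BJ)/def2-SVP in the gas phase; free energies are for ideal gases at 298.15 K, each species at 1 atm. A correction of +3.5 kcal/mol leads from this step's reaction energy of -22.5 kcal/mol in electronic energy to -19.0 kcal/mol in free energy. Of this correction +0.7 kcal/mol is zero-point energy and thermal enthalpy and +2.8 kcal/mol the entropy term. For the 14,077 computed steps of whatever class in which one molecule becomes another, the largest with 26 non-hydrogen atoms, the middle one of the corrections is 0.0 kcal/mol; four in five stay between -1.7 kcal/mol and +2.8 kcal/mol; without a class to go by, the estimate is the electronic reaction energy itself, give or take 2.8 kcal/mol. +3.7 kcal/mol is the median correction of 134 counted steps of this one class; four in five of them lie from +3.3 kcal/mol to +4.4 kcal/mol; the step told here stands inside that range. To estimate the reaction energy in free energy of a further step of this class, add 3.7 kcal/mol to its electronic reaction energy and allow 0.7 kcal/mol (how far that range reaches from its median); neither margin says how accurate a reaction energy is at this level: each measures the spread of the correction. Here the rule by the count of molecules leaves -22.5 kcal/mol as it stands, and the calculation gives -19.0 kcal/mol: a gap of 3.5 kcal/mol, outside that rule's margin of 2.8 kcal/mol. With the class's median instead, -22.5 kcal/mol plus 3.7 kcal/mol makes -18.8 kcal/mol, 0.2 kcal/mol away from the computed -19.0 kcal/mol, inside the class's margin of 0.7 kcal/mol; of the two the class's rule lands nearer. With the geometries unchanged, a better level, ωB97M-V/def2-TZVP, gives this step an electronic reaction energy of -31.4 kcal/mol.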